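`C/[N:2]=[N+:9](\C)[N-:5]c1cccc(F)c1.FC(F)(F)[C:8]#[CH:1]>>C[N:2]1[N:9](C)[N:5](c2cccc(F)c2)[CH:1]=[C:8]1C(F)(F)F`

`C/[N:2]=[N+:9](\C)[N-:5]c1cccc(F)c1.C[C:8]#[CH:1]>>C[N:2]1[N:9](C)[N:5](c2cccc(F)c2)[CH:1]=[C:8]1C`

Each of the two reactions drawn here, read from left to right, is a 1,3-dipolar cycloaddition of an azimine to an alkyne.

The two reactions differ at one position: C8 of the alkyne carries a trifluoromethyl group in the trifluoromethyl member and a methyl group in the methyl member. The azimine is the same molecule in both, an open chain of three nitrogen atoms, N2, N9 and N5. N2 is a terminal atom bearing a methyl group, and a double bond joins it to N9, which bears a second methyl group and the formal positive charge. N5, the other terminal atom, holds the formal negative charge and bears a phenyl ring with a fluorine atom in a meta position. The alkyne is terminal: C1 carries a hydrogen atom, and a triple bond joins it to C8. In both members two bonds form, N2-C8 and N5-C1, and no bond breaks as drawn. N2-N9 drops to a single bond, and C8-C1 is a double bond in the product. The changed group sits directly on a reacting atom, C8, which gains a bond to N2. Each product is a neutral five-membered ring of N2, N9, N5, C1 and C8. The three nitrogen atoms keep their substituents, C1 keeps its hydrogen atom, and C8 keeps the group of its member.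

The numbers compared are barriers at B3LYP-D3(BJ)/def2-SVP in the gas phase; a gap is called only where it is larger than 1.0 kcal/mol; one set of geometries, from B3LYP-D3(BJ)/def2-SVP, serves both kinds of energy, and the harmonic frequencies come from there too; the zero of both barriers is the separated molecules; a free energy here means 298.15 K and an ideal gas at 1 atm for every molecule; two freely moving molecules have become one body at the saddle point, which trades translation and rotation for vibration, and the free energy counts this trade where the electronic energy does not.

The barriers in electronic energy are 6.8 kcal/mol for the trifluoromethyl member and 14.6 kcal/mol for the methyl member: the two lie 7.8 kcal/mol apart, and the trifluoromethyl member has the lower barrier.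

In free energy the calculation gives 20.2 kcal/mol for the trifluoromethyl member and 27.5 kcal/mol for the methyl member; the gap is 7.3 kcal/mol, and the lower barrier is the trifluoromethyl member's.

The trifluoromethyl member's barrier moves by +13.4 kcal/mol from electronic energy to free energy, the methyl member's by +12.9 kcal/mol: the gap (the methyl member's barrier less the trifluoromethyl member's) goes from +7.8 kcal/mol to +7.3 kcal/mol and so moves by 0.5 kcal/mol.

Among 532 counted pairs that 359 reactions of the class form, a single barrier moves by a median of 13.1 kcal/mol, the gap of a pair by a median of 0.5 kcal/mol, signs left aside; eight of ten gaps keep within 1.0 kcal/mol; of the 355 pairs whose gap is called in electronic energy, the order is kept in free energy by 315, turned round by 1 and too close to call for 39; this pair is one of those counted.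

Should a further pair of this class come up, the gap in electronic energy carries over to free energy as it is, within 1.0 kcal/mol in eight cases of ten; the barriers themselves move at least twice as far: 13.1 kcal/mol in the median against 0.5 kcal/mol; what is counted is how the change of the kind of energy carries through a pair, not the error of the harmonic treatment.

With 0.5 kcal/mol, the move of this pair's gap lies within the 1.0 kcal/mol that eight of ten keep; the order of the two holds, with the trifluoromethyl member the lower in electronic energy as in free energy.

How often such an estimate holds was counted on some computed cases of the class; for further cases it may hold less often.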